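Which bonds have to be made and broken in `[CH:6]#[N+:8][O-:9].O=C(c1ccco1)[CH:3]=[CH2:2]>>O=C(c1ccco1)[C@H:3]1[CH:6]=[N:8][O:9][CH2:2]1`, and what barrier does this step have?

As drawn, from left to right, this step is a 1,3-dipolar cycloaddition of a nitrile oxide to an alkene.

C6-C3 and O9-C2 have to be made, and these two new bonds join the ends of the three-atom unit C6, N8, O9 to the alkene carbons C3 and C2. No pair of bonded atoms comes apart. C3-C2 drops to a single bond, and C6-N8 is drawn triple in the nitrile oxide and double in the product. The nitrile oxide `[CH:6]#[N+:8][O-:9]` carries one hydrogen on C6, a formal positive charge on N8 and a formal negative charge on O9; the product is drawn with neither charge. The alkene `[CH2:2]=[CH:3]C(=O)c1ccco1` is a ketone: C3 bears a hydrogen and the carbonyl group, whose carbon is joined to a furan ring at the position next to the ring oxygen, and C2 is a methylene end. The product `O=C(c1ccco1)[C@H:3]1[CH:6]=[N:8][O:9][CH2:2]1` has a five-membered ring of C3, C6, N8, O9 and C2, in that order, with the carbonyl group on C3, a stereocentre as drawn.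

Every barrier is taken from the separated molecules; all barriers rest on electronic energies from B3LYP-D3(BJ)/def2-SVP; the geometries are those optimised in the gas phase, and a solvent model enters by single-point energies on them. In the gas phase this step's barrier is 8.3 kcal/mol; in a conductor-like polarizable continuum model of acetonitrile it is 9.9 kcal/mol, a shift of +1.6 kcal/mol with the change of medium. Taking the 1,540 counted steps of the class together, eight of ten shifts lie from +0.8 kcal/mol to +3.0 kcal/mol, around a median of +1.6 kcal/mol; this step is one of the counted; it lies within that span. For a further step that belongs to this class, the class's rule gives that step's barrier in the conductor-like model of acetonitrile as the one in the gas phase plus 1.6 kcal/mol; the margin that goes with the estimate is 1.4 kcal/mol, the farthest that the span runs from its median; what the margin covers is the shift's spread among the counted steps, not a model's error; at 1.4 kcal/mol the margin is over half of the median's 1.6 kcal/mol: the rule says which way the barrier shifts rather than how far. For the step at hand, 8.3 kcal/mol plus 1.6 kcal/mol gives 9.9 kcal/mol, the very value computed in the conductor-like model of acetonitrile, to the tenth; without the 1.6 kcal/mol of the rule the gap is 1.6 kcal/mol.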